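`C[C:7](=[O:6])[C@H:5](c1ccoc1)[SiH3:4]`

Notes to self, groups first: C5 carries a silyl group, a furan ring, one hydrogen and the carbonyl carbon C7, while C7 carries a methyl group and the oxygen O6. The step as drawn is `C[C:7](=[O:6])[C@H:5](c1ccoc1)[SiH3:4]>>C/[C:7]([O:6][SiH3:4])=[CH:5]\c1ccoc1`. As drawn, from left to right, this step is a 1,3-shift of a silyl group from carbon to oxygen.

Left side: `C[C:7](=[O:6])[C@@H:5]([SiH3:4])c1ccoc1` is a ketone with a silyl group on the carbon next to the carbonyl. Its silicon, Si4, bears three hydrogens, and its one bond to the carbon skeleton runs to C5. The four different groups on C5 make that atom a stereocentre as drawn. The furan ring is attached to C5 through a ring carbon with no bond to the ring oxygen. At this end O6 is a carbonyl oxygen, bonded to C7 alone.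

Right side: `C/[C:7](=[CH:5]\c1ccoc1)[O:6][SiH3:4]` is a silyl enol ether. Si4 passes from C5 to O6: Si4-O6 is the new bond, and Si4-C5 is lost. C5-C7 rises to a double bond, and C7-O6 drops to a single bond. Oxygen O6 now links C7 and Si4. C5 is a stereocentre no more. Across the drawn double bond, the methyl group and the furan ring are cis.

The geometries come from B3LYP-D3(BJ)/def2-SVP and stay the same at both levels; the comparison is of electronic energies in the gas phase; each reaction energy is taken between the reactant and the product, each at its lowest located minimum. The reaction energy of this step is -8.4 kcal/mol at B3LYP-D3(BJ)/def2-SVP, -11.9 kcal/mol at B3LYP-D3(BJ)/def2-TZVP; that is a shift of -3.5 kcal/mol. Over 203 counted steps of this class, the shift has a median of -2.5 kcal/mol, eight of ten from -3.3 kcal/mol to -1.8 kcal/mol; this step, one of those counted, lies under that span. Given a further step of the class, the estimate of the reaction energy at B3LYP-D3(BJ)/def2-TZVP is the value at B3LYP-D3(BJ)/def2-SVP less 2.5 kcal/mol, usually to within 0.8 kcal/mol, that span's farthest reach from its median; what the margin covers is the shift's spread among the counted steps, not the error of either level. For this step the rule yields -8.4 kcal/mol less 2.5 kcal/mol, that is -10.9 kcal/mol, where B3LYP-D3(BJ)/def2-TZVP gives -11.9 kcal/mol; the two values lie 1.0 kcal/mol apart, outside the margin.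

How often such an estimate holds was counted on some computed cases of the class; for further cases it may hold less often.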